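`C[C:4](C)=[C:9]=O.Cl[C:3]#[CH:5]>>C[C:4]1(C)[C:9](=O)[C:3](Cl)=[CH:5]1`

`C[C:4](C)=[C:9]=O.FC(F)[C:3]#[CH:5]>>C[C:4]1(C)[C:9](=O)[C:3](C(F)F)=[CH:5]1`

The two reactions drawn here belong to one class: read from left to right, each is a [2+2] cycloaddition of a ketene with an alkyne to a cyclobutenone.

In both reactions the ketene is the same molecule: C4 carries two methyl groups and is double-bonded to C9, and C9 is double-bonded to the oxygen. The partner in both is a terminal alkyne, with a hydrogen on C5 and a triple bond between C5 and C3. Two bonds form in each reaction, C4-C5 and C9-C3, and each joins a carbon of the ketene to a carbon of the alkyne. No bond is drawn as lost outright: C4-C9 drops to a single bond, and C3-C5 drops to a double bond. The two methyl groups remain on C4, the hydrogen remains on C5, and the oxygen remains on C9. One group differs, and it sits on C3: the chloro member has a chlorine atom there, the difluoromethyl member a carbon bearing two fluorine atoms and a hydrogen. That group stands directly on a reacting atom, the carbon that receives the new bond C9-C3. Each product is a cyclobutenone, a ring of four carbon atoms. Its ring runs through C4, C9, C3 and C5, with the carbonyl at C9.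

The energies at both levels rest on the geometries optimised at B3LYP-D3(BJ)/def2-SVP; no lower barrier is named where the two lie within 1.0 kcal/mol; the kind of energy and the medium stay the same throughout: electronic energy, in the gas phase; the zero of both barriers is the separated molecules. The chloro member's barrier stands at 24.1 kcal/mol and the difluoromethyl member's at 21.1 kcal/mol at B3LYP-D3(BJ)/def2-SVP, a gap of 3.0 kcal/mol with the difluoromethyl member as the lower. The chloro member comes to a barrier of 26.1 kcal/mol at B3LYP-D3(BJ)/def2-TZVP, the difluoromethyl member to one of 24.5 kcal/mol; the gap is 1.6 kcal/mol, and the lower barrier is the difluoromethyl member's. With the change of level the chloro member's barrier moves by +2.0 kcal/mol and the difluoromethyl member's by +3.4 kcal/mol; taken as the difluoromethyl member's barrier less the chloro member's, the gap is -3.0 kcal/mol at B3LYP-D3(BJ)/def2-SVP and -1.6 kcal/mol at B3LYP-D3(BJ)/def2-TZVP, a move of 1.4 kcal/mol. With 60 pairs of 53 reactions of this class counted, a gap moves by 0.8 kcal/mol in the median where a barrier moves by 2.9 kcal/mol (sizes alone), and by 1.3 kcal/mol or less in eight pairs of ten; 50 of the pairs have a gap that is called at B3LYP-D3(BJ)/def2-SVP: at B3LYP-D3(BJ)/def2-TZVP the order is kept in 46 of these, turned round in none and too close to call in 4; the count holds this pair too. For a further pair of this class, the gap at B3LYP-D3(BJ)/def2-TZVP is estimated as the gap at B3LYP-D3(BJ)/def2-SVP, plus or minus 1.3 kcal/mol in eight cases of ten; the barriers themselves move at least twice as far: 2.9 kcal/mol in the median against 0.8 kcal/mol; these numbers are on the change of level alone, not on how true either level is. Here the gap moves by 1.4 kcal/mol and so lies beyond the 1.3 kcal/mol that eight of ten keep; and the order stands: the lower barrier is the difluoromethyl member's at B3LYP-D3(BJ)/def2-SVP and at B3LYP-D3(BJ)/def2-TZVP.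

How often such an estimate holds was counted on some computed cases of the class; for further cases it may hold less often.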